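`C=C[C:9]#[N+:2][O-:4].CC(C)N(C)[C:1]#[N:7]>>C=C[c:9]1[n:2][o:4][c:1](N(C)C(C)C)[n:7]1`

`C[C:9]#[N+:2][O-:4].CC(C)N(C)[C:1]#[N:7]>>CC(C)N(C)[c:1]1[o:4][n:2][c:9](C)[n:7]1`

Each of the two reactions drawn here, read from left to right, is a 1,3-dipolar cycloaddition of a nitrile oxide to a cyano group.

Both members share one partner, the cyano compound in which C1 and N7 are joined by a triple bond and C1 is attached to an amino nitrogen carrying a methyl group and an isopropyl group. That amino nitrogen stands outside the reacting atoms and stays on C1 in the product. Both members also share the reacting chain of C9, N2 and O4: C9 is triple-bonded to N2, N2 bears a formal positive charge, and O4 bears a formal negative charge. In both reactions two bonds form, C9-N7 and O4-C1. No bond is drawn as breaking; the triple bonds C9-N2 and N7-C1 each end as a double bond of the product ring. The one group that is changed stands on C9: the vinyl member has a vinyl group there, the methyl member a methyl group. In each member that group is attached directly to C9, an atom that gains a bond. The products are five-membered rings running C9, N2, O4, C1, N7, with the changed group on C9 and the amino group on C1.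

Two barriers that lie 1.0 kcal/mol or less apart count as too close to call; all barriers here are electronic energies from one level, B3LYP-D3(BJ)/def2-SVP; each structure is the one optimised in the gas phase, with the solvent model added by a single-point calculation; both members' barriers are counted from the separated molecules.

The vinyl member comes to a barrier of 6.8 kcal/mol in the gas phase, the methyl member to one of 8.4 kcal/mol: the vinyl member has the lower barrier, by 1.6 kcal/mol.

The barriers in a conductor-like polarizable continuum model of toluene are 9.6 kcal/mol for the vinyl member and 11.3 kcal/mol for the methyl member; between the two lies a gap of 1.7 kcal/mol, the vinyl member being the lower.

The change from the gas phase to the conductor-like model of toluene moves the vinyl member's barrier by +2.8 kcal/mol and the methyl member's by +2.9 kcal/mol; the methyl member's barrier less the vinyl member's makes a gap of +1.6 kcal/mol before the change and of +1.7 kcal/mol after, a move of 0.1 kcal/mol.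

Taking the counted pairs of the class together, 60 pairs of 45 reactions, the sizes of the moves have these medians: 2.1 kcal/mol for a barrier, 0.1 kcal/mol for a gap; for eight of ten gaps the move is 0.4 kcal/mol or less; 44 of the pairs have a gap that is called in the gas phase: in the conductor-like model of toluene the order is kept in 42 of these, turned round in none and too close to call in 2; this pair is among those counted.

If a further pair of this class is in question, the gap in the conductor-like model of toluene is estimated as the gap in the gas phase, plus or minus 0.4 kcal/mol in eight cases of ten; against a gap's 0.1 kcal/mol, a barrier's own median move is 2.1 kcal/mol: twice as much or more; these numbers are on the change of medium alone, not on how true the continuum model is.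

This pair's own move of the gap, 0.1 kcal/mol, lies within the 0.4 kcal/mol that covers eight cases of ten; and the order stands: the lower barrier is the vinyl member's in the gas phase and in the conductor-like model of toluene.

How often such an estimate holds was counted on some computed cases of the class; for further cases it may hold less often.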